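The reactant `COc1ccccc1C1=C(C(F)(F)F)CS(=O)(=O)C1` is built on a five-membered ring. The labelled reaction is `COc1ccccc1[C:6]1=[C:2](C(F)(F)F)[CH2:5][S:3](=O)(=O)[CH2:4]1>>COc1ccccc1[C:6]([C:2](C(F)(F)F)=[CH2:5])=[CH2:4].O=[S:3]=O`. Sulfur S3 carries two oxygens and is bonded to the methylene carbons C4 and C5. C4 is bonded to C6, which bears an aryl ring with a methoxy group ortho to the point of attachment. C5 is bonded to C2, which bears the trifluoromethyl group. C6 and C2 are joined by the double bond of the ring as drawn. The two bonds to sulfur therefore stand in different surroundings: C4 lies next to the aryl-bearing carbon, and C5 lies next to the carbon with the trifluoromethyl group.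

As drawn, from left to right, this step is a cheletropic loss of sulfur dioxide from a 3-sulfolene to a diene.

Read from the drawing, C5-S3 and C4-S3 break, and sulfur leaves with both of its oxygens. C5-C2 rises to a double bond, C6-C4 rises to a double bond, and C2-C6 drops to a single bond.

How high is the saddle point between these structures? And how far does the figure quoted for that one saddle point depend on the way it is obtained? Throughout, barriers are counted from the reactant at its lowest located minimum; unless something else is named they are given in electronic energy, in the gas phase, at ωB97M-V/def2-TZVP//B3LYP-D3(BJ)/def2-SVP. The saddle point of this step stands at a 35.6 kcal/mol barrier in electronic energy above the reactant at its lowest located minimum at ωB97M-V/def2-TZVP//B3LYP-D3(BJ)/def2-SVP in the gas phase.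

How far does the number move with the level of theory? Keeping the structures of the saddle point and of the minima on both sides as B3LYP-D3(BJ)/def2-SVP gave them, the barrier in electronic energy above the reactant at its lowest located minimum in the gas phase is 20.9 kcal/mol at B3LYP-D3(BJ)/def2-SVP, 27.6 kcal/mol at B3LYP-D3(BJ)/def2-TZVP, 29.1 kcal/mol at PBE0-D3(BJ)/def2-SVP, 35.7 kcal/mol at PBE0-D3(BJ)/def2-TZVP and 35.6 kcal/mol at ωB97M-V/def2-TZVP.

Each of these levels can also be set against the one that supplied the geometries, which gives three shifts. With the functional kept, in electronic energy in the gas phase, the change from B3LYP-D3(BJ)/def2-SVP to B3LYP-D3(BJ)/def2-TZVP//B3LYP-D3(BJ)/def2-SVP raises the barrier, counted from the reactant at its lowest located minimum, by 6.7 kcal/mol. With the basis set kept, in electronic energy in the gas phase, the change from B3LYP-D3(BJ)/def2-SVP to PBE0-D3(BJ)/def2-SVP//B3LYP-D3(BJ)/def2-SVP raises the barrier, counted from the reactant at its lowest located minimum, by 8.2 kcal/mol. With both exchanged, in electronic energy in the gas phase, the change from B3LYP-D3(BJ)/def2-SVP to PBE0-D3(BJ)/def2-TZVP//B3LYP-D3(BJ)/def2-SVP raises the barrier, counted from the reactant at its lowest located minimum, by 14.8 kcal/mol.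

What happens once the gas phase is left? Two solvents, each treated with two continuum models, complete the comparison. For the first solvent, going from the gas phase to a conductor-like polarizable continuum model of acetonitrile at B3LYP-D3(BJ)/def2-SVP, in electronic energy, raises the barrier, counted from the reactant at its lowest located minimum, by 2.4 kcal/mol. With the second model of that solvent, going from the gas phase to the SMD (solvation model based on density) continuum model of acetonitrile at B3LYP-D3(BJ)/def2-SVP, in electronic energy, raises the barrier, counted from the reactant at its lowest located minimum, by 2.6 kcal/mol. For the other solvent, going from the gas phase to a conductor-like polarizable continuum model of toluene at B3LYP-D3(BJ)/def2-SVP, in electronic energy, raises the barrier, counted from the reactant at its lowest located minimum, by 1.4 kcal/mol. Its second model completes the series: going from the gas phase to the SMD (solvation model based on density) continuum model of toluene at B3LYP-D3(BJ)/def2-SVP, in electronic energy, raises the barrier, counted from the reactant at its lowest located minimum, by 1.6 kcal/mol.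

Where does the step lead, with the diene `C=C(C(=C)C(F)(F)F)c1ccccc1OC` and `O=S=O` as its products? The step has a -0.2 kcal/mol reaction energy in electronic energy between the minima at the two ends of the path at B3LYP-D3(BJ)/def2-SVP in the gas phase. It also shows a 13.1 kcal/mol reaction energy in electronic energy between the minima at the two ends of the path at ωB97M-V/def2-TZVP//B3LYP-D3(BJ)/def2-SVP in the gas phase.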